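The forecaster's first thought went to the aldehyde group in `Br[C:2]([CH:6]=[CH2:1])=[CH2:8].O=C[C:4](F)=[CH2:3]>>O=C[C@@:4]1(F)[CH2:8][C:2](Br)=[CH:6][CH2:1][CH2:3]1`.

As drawn, from left to right, this step is a Diels-Alder reaction.

To keep the two molecules apart: partner A is `[CH2:1]=[CH:6][C:2](=[CH2:8])Br`, which bears C1, C2, C6 and C8, and partner B is `[CH2:3]=[C:4](F)C=O`, which bears C3 and C4. Read off the drawing, C2 carries the bromine and stands between C8 and C6. C4 carries the fluorine and the aldehyde group, and C3 is a bare methylene end. C1-C3 and C8-C4 are the two bonds that form, and they close a six-membered ring. C6-C2 rises to a double bond, while C1-C6, C2-C8 and C3-C4 drop to single bonds. What has to be known about this step? Three things: how long the new bonds are at the saddle point, how far the bonds have come there, and how high the climb is.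

The forecaster reasoned that the aldehyde group would pull electron density out of the alkene and would make C3 the most electrophilic site. It took the larger share of the diene's nucleophilic character to lie at C1, the end remote from the bromine, but this is probably mistaken: that share more likely lies at C8. The forecaster concluded that C1-C3 would be the shorter of the two forming bonds at the transition state. It expected C8-C4 to stay the longer one, with what it took to be a weaker electronic drive at that end and a C4 that already carries two substituents. Fluorine would withdraw by induction and would donate into the alkene, while the bromine should be a mild perturbation. The forecaster judged that the barrier would stay in the range of an activated dienophile of this type meeting a simple diene. It reasoned that a strongly exothermic step with bonds still long would have an early transition state.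

Each of those claims needs its number. Is there a saddle point linking the two ends? The optimised structure has a single imaginary frequency of 456i cm-1, and the path has a single stage. In that motion, of the stretching of the two forming bonds in the imaginary mode, C1-C3 makes up 73%.

Take the bond at the bare methylene end. The calculation has C1-C3 measuring 2.06 Å at the transition state. The forecast of 2.15 Å for C1-C3 is 0.09 Å longer than the calculated value and counts as a hit.

The second new bond needs its own answer. The saddle point shows C8-C4 measuring 2.52 Å. The forecast of 2.55 Å for C8-C4 is 0.03 Å longer than the calculated value and counts as a hit.

What distances do these bonds have to reach? The computed path ends with C1-C3 measuring 1.54 Å at the product end of the path and C8-C4 measuring 1.55 Å.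

Which pair of frontier orbitals stands closest? The calculation places the HOMO of partner A at -6.8 eV at B3LYP-D3(BJ)/def2-SVP and the LUMO of partner B at -2.3 eV at B3LYP-D3(BJ)/def2-SVP. Set against the opposite pairing, the gap from the HOMO of partner B to the LUMO of partner A at B3LYP-D3(BJ)/def2-SVP, 6.4 eV, is larger than the gap from the HOMO of partner A to the LUMO of partner B at B3LYP-D3(BJ)/def2-SVP, 4.4 eV.

The next questions concern bonding and charge: by bond order is meant the Wiberg bond order in the IAO basis, by charge the IAO charge, at B3LYP-D3(BJ)/def2-SVP. How much charge has crossed between the molecules? Here partner A has given up 0.10 e of charge at the transition state, and partner B has taken up 0.10 e of charge at the transition state.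

What of the bonds themselves? The saddle point carries a C1-C3 bond order of 0.46 at the transition state and a C8-C4 bond order of 0.21. Within the diene chain stand a C6-C2 bond order of 1.33, a C1-C6 bond order of 1.45 and a C2-C8 bond order of 1.56. The alkene of partner B comes with a C3-C4 bond order of 1.42. Measured against the whole change, C1-C3 stands at 46% of its change in bond order, and C8-C4 stands at 22% of its change in bond order. On average the two forming bonds stand at 34% of their change in bond order. The blind forecast that the transition state would be early holds: the transition state is early.

That leaves the energies, and they need a convention: the level is ωB97M-V/def2-TZVP//B3LYP-D3(BJ)/def2-SVP in the gas phase, the energies are given in electronic energy and a barrier is counted from the separated molecules, unless something else is named. Over the whole step, the calculation arrives at a -50.5 kcal/mol reaction energy at ωB97M-V/def2-TZVP//B3LYP-D3(BJ)/def2-SVP in the gas phase, in electronic energy, between the separate, relaxed molecules of the two sides.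

And how high is the climb to the saddle point? The computed answer is a barrier of 17.9 kcal/mol at ωB97M-V/def2-TZVP//B3LYP-D3(BJ)/def2-SVP in the gas phase, in electronic energy, above the separated molecules. The blind forecast of 17.5 kcal/mol for the barrier in electronic energy above the separated molecules at ωB97M-V/def2-TZVP//B3LYP-D3(BJ)/def2-SVP in the gas phase lies 0.4 kcal/mol under the calculated value and counts as a hit.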